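You have the structures in front of you: `O=[C:4]([CH:3]=[N+:8]=[N-:5])[CH2:6]Cc1cccc(F)c1>>[N:5]#[N:8].O=[C:4]=[CH:3][CH2:6]Cc1cccc(F)c1`. As drawn, from left to right, this step is a Wolff rearrangement. What sits at the reacting atoms? C3 carries one hydrogen and the diazo group, bound through N8, with N5 at the far end. The formal charges stand on that group: plus on N8, minus on N5. C4, right beside C3, is the ketone carbon and bears the oxygen. C6 is a methylene on C4, and it leads through a further methylene to a phenyl ring with fluorine meta to the chain. Which bonds change? C3-N8 breaks, and N8 leaves with N5 as a molecule of dinitrogen, in which N8-N5 rises to a triple bond. C6-C4 breaks and C6-C3 forms, so the methylene carbon C6 has shifted from C4 onto C3. And what is new in the product? It is a ketene: C4-C3 rises to a double bond, C4 bears just the oxygen and C3, and C3 bears its hydrogen and C6. Electronic energies in the gas phase, barriers from the reactant at its lowest located minimum; both levels on geometries from B3LYP-D3(BJ)/def2-SVP. The barrier of this step: 44.1 kcal/mol at B3LYP/def2-SVP; 43.4 kcal/mol at B3LYP-D3(BJ)/def2-SVP; the move, -0.7 kcal/mol. Over 107 steps of the class, computed alike, that change has a median of 0.0 kcal/mol; its middle eight tenths run from -0.8 kcal/mol to +0.7 kcal/mol: this step lies inside that span. A small median move, 0.0 kcal/mol: the allowance is what to mind; for a next step of this class computed alike, add the class's median to its barrier at B3LYP/def2-SVP and allow 0.8 kcal/mol either way for the barrier at B3LYP-D3(BJ)/def2-SVP: eight of ten or more of the counted steps lay inside. This step's own two misses: 0.7 kcal/mol with nothing added, 0.7 kcal/mol with the median added (44.1 kcal/mol against 43.4 kcal/mol); the second is within the allowance. This step belongs to the 107 steps counted. This step's barrier is better taken from ωB97M-V/def2-TZVP, which on the same geometries gives 32.9 kcal/mol.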